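Start with the bonds, on the drawing: `CO[C:3](=[O:7])[CH-:6][N+:9]#[C:2]c1cccc([N+](=O)[O-])c1>>CO[c:3]1[o:7][c:2](-c2cccc([N+](=O)[O-])c2)[n:9][cH:6]1`. One bond forms, C2-O7, between the carbon that carries the nitro-substituted benzene ring and the carbonyl oxygen of the ester group. Nothing is drawn as breaking outright. Around the new bond the rest of the skeleton has to reorganise: C3-O7 drops to a single bond, C6-C3 gains double-bond character, and C2-N9, drawn as a triple bond on the left, ends up inside the ring. The product holds a five-membered ring with one oxygen and one nitrogen in it, and the methoxy group and the benzene ring both stay attached.

As drawn, from left to right, this step is a ring closure of a C-acyl nitrile ylide to an oxazole.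

Anyone planning a reaction wants one number for a step like this. How high is the climb to the saddle point? Does that figure stay put when the kind of energy changes? Which figure belongs in the notebook?

Unless something else is named, barriers are counted from the reactant at its lowest located minimum and given in electronic energy, in the gas phase, at ωB97M-V/def2-TZVP//B3LYP-D3(BJ)/def2-SVP. Counted that way, the step faces a 6.2 kcal/mol barrier at ωB97M-V/def2-TZVP//B3LYP-D3(BJ)/def2-SVP in the gas phase, in electronic energy, above the reactant at its lowest located minimum. Bringing in zero-point energy, the calculation arrives at a 5.9 kcal/mol barrier at ωB97M-V/def2-TZVP//B3LYP-D3(BJ)/def2-SVP in the gas phase, in electronic energy with zero-point energy, above the reactant at its lowest located minimum. The enthalpy count comes to a 5.4 kcal/mol barrier at ωB97M-V/def2-TZVP//B3LYP-D3(BJ)/def2-SVP in the gas phase, in enthalpy, above the reactant at its lowest located minimum.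

The figure that enters a rate equation comes next: the gap between the saddle point and the starting minimum once thermal motion at a set temperature is counted in for both.

With harmonic vibrations throughout, the step has a 7.0 kcal/mol barrier at ωB97M-V/def2-TZVP//B3LYP-D3(BJ)/def2-SVP in the gas phase, in free energy (harmonic, 1 atm), above the reactant at its lowest located minimum. Treating the low modes after Grimme gives a 6.6 kcal/mol barrier at ωB97M-V/def2-TZVP//B3LYP-D3(BJ)/def2-SVP in the gas phase, in free energy (low modes after Grimme, 1 atm), above the reactant at its lowest located minimum.

That leaves the standard state. On the molar scale, the harmonic treatment gives a 7.0 kcal/mol barrier at ωB97M-V/def2-TZVP//B3LYP-D3(BJ)/def2-SVP in the gas phase, in free energy (harmonic, 1 M), above the reactant at its lowest located minimum. The Grimme treatment on that same scale comes to a 6.6 kcal/mol barrier at ωB97M-V/def2-TZVP//B3LYP-D3(BJ)/def2-SVP in the gas phase, in free energy (low modes after Grimme, 1 M), above the reactant at its lowest located minimum.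

Now to where the step leads. The step ends on a -23.8 kcal/mol reaction energy at B3LYP-D3(BJ)/def2-SVP in the gas phase, in electronic energy, between the minima at the two ends of the path. It also has a -30.3 kcal/mol reaction energy at ωB97M-V/def2-TZVP//B3LYP-D3(BJ)/def2-SVP in the gas phase, in electronic energy, between the minima at the two ends of the path.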